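How high is the barrier of this step in two kinds of calculation, and what do I allow for on a next step of the same sort?

Read the groups on the reacting atoms off the drawing: `C=[C:4](/[C:1](N)=[CH:2]\C)[NH2:7]>>C=[C:4]1[C-:1](N)[C@H:2](C)[NH2+:7]1`. In this step, as in every member of its class, a carbon-nitrogen bond forms and a carbon-carbon double bond becomes a single bond; the members are steps that start from one molecule, all from a public data set and recomputed here. In the steps of one class the same bonds change and the same ones share an atom; the members have at most 10 non-hydrogen atoms.

The reactant is an open-chain diene with two amino groups, and it carries no formal charge. C4 bears a methylene group through a double bond, the amino nitrogen N7 and C1. C1 bears the other amino group and is joined to C2 by a double bond. C2 bears one hydrogen and a methyl group. In the chain, N7 and C2 are separated by C4 and C1, and the step joins these two atoms directly. N7-C2 forms, and C1-C2 drops to a single bond. The product holds a new four-membered ring of N7, C2, C1 and C4. C2 is now a drawn stereocentre, with its hydrogen, its methyl group, C1 and N7 around it. N7 now bears two hydrogens and a formal positive charge, while C1 bears its amino group and a formal negative charge.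

Gas phase, electronic energies, barriers from the minimum at the reactant end of the path; the geometries come from B3LYP-D3(BJ)/def2-SVP. At M06-2X/def2-TZVP this step's barrier is 72.3 kcal/mol, at ωB97M-V/def2-TZVP 71.1 kcal/mol: a move by -1.2 kcal/mol. Among the 96 steps of its class computed alike the median move is -1.2 kcal/mol; between -2.0 kcal/mol and 0.0 kcal/mol lie eight of ten: this step lies inside that span. What carries over to a next step computed alike is the barrier at M06-2X/def2-TZVP plus the class's median, with an allowance of 1.2 kcal/mol, as an estimate of the barrier at ωB97M-V/def2-TZVP: eight of ten or more of the counted steps lay inside. Left as it stands, this step's 72.3 kcal/mol at M06-2X/def2-TZVP lies 1.2 kcal/mol from its barrier at ωB97M-V/def2-TZVP; once the median is added the distance is 0.0 kcal/mol (the sum: 71.1 kcal/mol): within the allowance. This step is one of the 96 steps counted.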